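The forecaster thought that everything would hinge on the two substituted ends of the chain. The step as drawn runs `C/[CH:3]=[CH:1]/[CH2:7][O:5]/[CH:9]=[CH:6]\Cc1ccccc1>>C[C@@H:3]([CH:1]=[CH2:7])[C@H:6](Cc1ccccc1)[CH:9]=[O:5]`. As drawn, from left to right, this step is a Claisen-type [3,3]-sigmatropic rearrangement of an allyl vinyl or allyl aryl ether, sulfide or amine. What can be read off the drawing before any calculation? The chain runs C3, C1, C7, O5, C9, C6, with O5 between C7 and C9. The methyl group stands on C3 and the benzyl group stands on C6, and these are the two carbons that must join. C6-C3 forms and O5-C7 breaks. C9-O5 rises to a double bond, and so does C7-C1, while C6-C9 and C1-C3 each drop to a single bond.

What could somebody conclude from this alone? The forecaster reasoned that groups on both ends would hold the forming bond long and add to the barrier. It reasoned that the cis benzyl group on C6 would cost the step further energy. The benzyl carbon should offer no real electronic help to the new bond, and the methyl group should give only mild help at its end. The forecaster expected a barrier somewhat above that of the unsubstituted parent. It pictured O5-C7 as stretched past its normal length but not gone, and it thought that C6-C3 would remain long. The bond orders around the ring should stand near the middle of their change, and the forecaster concluded that the transition state would be central.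

Each of these claims needs its own number, and geometry comes before energy. At the saddle point the six reacting atoms form a ring in the chair shape. How stretched is the breaking bond? The calculation starts from O5-C7 at 1.43 Å at the reactant end of the path and arrives at O5-C7 at 1.99 Å at the transition state. The forecast of 1.95 Å for O5-C7 turned out 0.04 Å too short, which counts as a hit.

The next bond to ask about is the forming one. The optimised structures have C6-C3 at 1.56 Å at the product end of the path and C6-C3 at 2.43 Å at the transition state. The forecast of 2.30 Å for C6-C3 turned out 0.13 Å too short, which counts as a hit.

How high, then, is the climb to this structure, and what exactly is being counted? The setting, unless another is named: electronic energy, ωB97M-V/def2-TZVP//B3LYP-D3(BJ)/def2-SVP, the gas phase, with a barrier measured from the reactant at its lowest located minimum. The balance of the whole step comes to a -15.8 kcal/mol reaction energy at ωB97M-V/def2-TZVP//B3LYP-D3(BJ)/def2-SVP in the gas phase, in electronic energy, between the reactant and the product, each at its lowest located minimum. Can a single functional be trusted with the barrier? Five settings can be laid side by side: the barrier in electronic energy above the reactant at its lowest located minimum in the gas phase, always with the saddle point and the minima on both sides as optimised at B3LYP-D3(BJ)/def2-SVP, comes to 25.5 kcal/mol at B3LYP-D3(BJ)/def2-SVP, 28.7 kcal/mol at PBE0-D3(BJ)/def2-SVP, 32.4 kcal/mol at ωB97X-D/def2-SVP, 31.3 kcal/mol at ωB97X-D/def2-TZVP and 31.3 kcal/mol at ωB97M-V/def2-TZVP. The blind forecast of 28.0 kcal/mol for the barrier in electronic energy above the reactant at its lowest located minimum at ωB97M-V/def2-TZVP//B3LYP-D3(BJ)/def2-SVP in the gas phase turned out 3.3 kcal/mol too low.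

Does a surrounding medium alter that climb? Going from the gas phase to a conductor-like polarizable continuum model of acetonitrile at B3LYP-D3(BJ)/def2-SVP, in electronic energy, lowers the barrier, counted from the reactant at its lowest located minimum, by 1.2 kcal/mol. For the other extreme among these models, going from the gas phase to the SMD (solvation model based on density) continuum model of toluene at B3LYP-D3(BJ)/def2-SVP, in electronic energy, moves the barrier, counted from the reactant at its lowest located minimum, by 0.1 kcal/mol: the two values count as about the same.

The last question is how far the bonds have come at the saddle point, and that needs a definition. By bond order is meant the Wiberg bond order in the IAO basis, by charge the IAO charge, at B3LYP-D3(BJ)/def2-SVP. The structure has O5-C7 with a bond order of 0.38 at the transition state and C6-C3 with a bond order of 0.28. Around the ring stand C9-O5 with a bond order of 1.41 and C7-C1 with a bond order of 1.43. Next to them come C6-C9 with a bond order of 1.48 and C1-C3 with a bond order of 1.49.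

Has charge moved on the two atoms of the breaking bond? The oxygen goes from -0.34 e on O5 at the reactant end of the path to -0.43 e on O5 at the transition state. Its carbon partner goes from -0.04 e on C7 at the reactant end of the path to -0.14 e on C7 at the transition state.

Bond orders alone say little until each is measured against its whole change. O5-C7 stands at 59% of its change in bond order, and C6-C3 stands at 29% of its change in bond order. Along the path O5-C7 changes before C6-C3, and along the path the bonds change in one stage. Over the pair, the two forming and breaking bonds have made 44% of their change in bond order on average at the transition state. The blind forecast that the transition state would be central holds: the transition state is central.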